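A: Take `Fc1ccc([C:8]#[N+:2][N-:4][C:5](c2ccccc2)=[O:7])cc1>>Fc1ccc(-[c:8]2[o:7][c:5](-c3ccccc3)[n:4][n:2]2)cc1`: C8-O7 forms and closes the ring, and no pair of atoms bonded on the left comes apart on the right.

B: And the bonds that stay?

A: C5-O7 drops to a single bond and N4-C5 rises to a double bond. C8-N2 is drawn as a triple bond in the reactant and as a ring bond in the product. N2 carries a formal plus charge and N4 a formal minus charge on the left; the product carries neither. The product ring has five atoms.

B: Name the step.

A: As drawn, from left to right, this step is a ring closure of an N-acyl nitrile imine to a 1,3,4-oxadiazole.

B: How high is the saddle point between these two structures? Is that height one number, or does it depend on the kind of energy? And from which point do we count?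

A: We need a convention for that. The level is ωB97M-V/def2-TZVP//B3LYP-D3(BJ)/def2-SVP in the gas phase and the energies are given in electronic energy, unless something else is named; a barrier is counted from the reactant at its lowest located minimum.

B: Then start from the bare electronic energy.

A: The calculation gives a barrier of 5.0 kcal/mol in electronic energy above the reactant at its lowest located minimum at ωB97M-V/def2-TZVP//B3LYP-D3(BJ)/def2-SVP in the gas phase.

B: What comes next?

A: Zero-point energy, the vibrational energy that a molecule keeps even in its lowest vibrational state. Including it, the saddle point stands at a barrier of 4.6 kcal/mol in electronic energy with zero-point energy above the reactant at its lowest located minimum at ωB97M-V/def2-TZVP//B3LYP-D3(BJ)/def2-SVP in the gas phase. Going from electronic energy to electronic energy with zero-point energy at B3LYP-D3(BJ)/def2-SVP in the gas phase moves the barrier, counted from the reactant at its lowest located minimum, by 0.4 kcal/mol, which counts as about the same.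

B: And enthalpy?

A: Here we have a barrier of 4.0 kcal/mol in enthalpy above the reactant at its lowest located minimum at ωB97M-V/def2-TZVP//B3LYP-D3(BJ)/def2-SVP in the gas phase.

B: Free energy, then, in its plainest form.

A: The harmonic treatment yields a barrier of 5.5 kcal/mol in free energy (harmonic, 1 atm) above the reactant at its lowest located minimum at ωB97M-V/def2-TZVP//B3LYP-D3(BJ)/def2-SVP in the gas phase. Going from electronic energy to free energy (harmonic, 1 atm) at B3LYP-D3(BJ)/def2-SVP in the gas phase moves the barrier, counted from the reactant at its lowest located minimum, by 0.5 kcal/mol, which counts as about the same.

B: What does the treatment of low modes do to it?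

A: That treatment yields a barrier of 5.2 kcal/mol in free energy (low modes after Grimme, 1 atm) above the reactant at its lowest located minimum at ωB97M-V/def2-TZVP//B3LYP-D3(BJ)/def2-SVP in the gas phase. Going from electronic energy to free energy (low modes after Grimme, 1 atm) at B3LYP-D3(BJ)/def2-SVP in the gas phase moves the barrier, counted from the reactant at its lowest located minimum, by 0.2 kcal/mol, which counts as about the same.

B: Now change the standard state. What happens to each of those two?

A: The harmonic case comes to a barrier of 5.5 kcal/mol in free energy (harmonic, 1 M) above the reactant at its lowest located minimum at ωB97M-V/def2-TZVP//B3LYP-D3(BJ)/def2-SVP in the gas phase. The other case comes to a barrier of 5.2 kcal/mol in free energy (low modes after Grimme, 1 M) above the reactant at its lowest located minimum at ωB97M-V/def2-TZVP//B3LYP-D3(BJ)/def2-SVP in the gas phase.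

B: Back to the starting point. Does the minimum at the end of the path give a count of its own?

A: It does, and the climb from there comes to a barrier of 5.0 kcal/mol in electronic energy above the minimum at the reactant end of the path at ωB97M-V/def2-TZVP//B3LYP-D3(BJ)/def2-SVP in the gas phase.

B: Where does the step lead?

A: The step shows a -41.3 kcal/mol reaction energy in electronic energy between the minima at the two ends of the path at ωB97M-V/def2-TZVP//B3LYP-D3(BJ)/def2-SVP in the gas phase.

B: It also shows a -32.7 kcal/mol reaction energy in electronic energy between the minima at the two ends of the path at B3LYP-D3(BJ)/def2-SVP in the gas phase.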